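`CC(C)/[CH:7]=[S+:5]/[O-:8].CC(=O)[C:9](C)=[CH2:3]`

The ring to watch has five atoms: C7, S5 and O8 from one partner, C3 and C9 from the other. The step as drawn is `CC(C)/[CH:7]=[S+:5]/[O-:8].CC(=O)[C:9](C)=[CH2:3]>>CC(=O)[C@@:9]1(C)[O:8][S:5][C@@H:7](C(C)C)[CH2:3]1`. The step drawn here, read from left to right, is a 1,3-dipolar cycloaddition of a sulfine (a thiocarbonyl oxide) to an alkene.

I start the way I start with any drawing, by asking what is attached to what. C7 carries an isopropyl group and one hydrogen, and it is double-bonded to S5. S5 holds the formal plus charge. O8 is bonded to S5 alone and holds the formal minus charge. On the other partner, C3 is the methylene end of the alkene. C9 is the other alkene carbon, and it carries a methyl group and an acetyl group.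

Two bonds form: C7-C3 and O8-C9. C7-S5 drops to a single bond, and C3-C9 drops to a single bond. In the product as drawn, O8 links S5 and C9, C3 links C7 and C9, and the formal charges are gone. S5 stays bonded to both C7 and O8, and it carries nothing else. C7 keeps its isopropyl group, C9 keeps its methyl and acetyl groups, and both are stereocentres. The transition state in the calculation is endo, with the acetyl carbonyl group s-cis to the C3-C9 double bond.

Barriers are counted from the complex of the two partners; unless something else is named they are given in electronic energy, in the gas phase, at B3LYP-D3(BJ)/def2-SVP. Likewise, by bond order is meant the Wiberg bond order in the IAO basis.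

Take the two new bonds, C7-C3 and O8-C9. At 1% of the stretch of the path in which the bonds change the electronic energy at B3LYP-D3(BJ)/def2-SVP in the gas phase is 3.4 kcal/mol above the complex of the two partners, with C7-C3 at 2.62 Å (bond order 0.09), O8-C9 at 2.76 Å (0.04).

Where does the transition state lie? The transition state lies at 33% of the stretch of the path in which the bonds change, and judged by how far the bond changes have come, the transition state is early.

How high is the climb to it? The climb in the calculation is a barrier in electronic energy above the complex of the two partners at B3LYP-D3(BJ)/def2-SVP in the gas phase that comes to 8.2 kcal/mol, and beside it stands a barrier in electronic energy above the complex of the two partners at ωB97M-V/def2-TZVP//B3LYP-D3(BJ)/def2-SVP in the gas phase that comes to 15.8 kcal/mol.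

Do C7-C3 and O8-C9 change together or one after the other? Along the path C7-C3 changes before O8-C9. C7-C3 is half changed at 35% of the stretch of the path in which the bonds change, and O8-C9 is half changed at 72% of that stretch.

Now back to C7 and C3, and to O8 and C9. At 51% of the stretch of the path in which the bonds change the electronic energy at B3LYP-D3(BJ)/def2-SVP in the gas phase is 1.9 kcal/mol above the complex of the two partners, with C7-C3 at 1.73 Å (bond order 0.82), O8-C9 at 2.37 Å (0.27).

At 51% of that stretch the path is not yet at its end: the energy there lies 38.1 kcal/mol above the minimum at the product end of the path. For the whole step the calculation finds a -36.2 kcal/mol reaction energy in electronic energy between the minima at the two ends of the path at B3LYP-D3(BJ)/def2-SVP in the gas phase. Oxidised sulfur needs a larger basis than def2-SVP. On the same geometries the more reliable ωB97M-V/def2-TZVP gives this step a reaction energy of -31.7 kcal/mol.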